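Let us start with what the forecaster had on the board: the two structures, the bonds that change, the level and the medium. It had no number from the calculation, neither an energy nor a distance. Three things were asked of it: the barrier, the lengths of the two silicon-oxygen bonds at the transition state, and the look of that transition state.

Here is the step as drawn: `CC(C)[C:5](/[CH:3]=[C:1](/C)[O:2][SiH3:4])=[O:9]>>CC(C)/[C:5](=[CH:3]/[C:1](C)=[O:2])[O:9][SiH3:4]`

The step drawn here, read from left to right, is a 1,5-shift of a silyl group between the two oxygens of a silyl enol ether of a 1,3-dicarbonyl compound.

Let us read the drawing together. In the reactant Si4 is bonded to O2, and O2 is bonded to C1, which carries the methyl group. C1 is joined through C3 to C5, which carries the isopropyl group and the carbonyl oxygen O9. In the product Si4 is bonded to O9, and O2 is the carbonyl oxygen. So O9-Si4 forms and O2-Si4 breaks in the same step. Along the chain, C1-O2 rises to a double bond and C5-C3 rises to a double bond, while O9-C5 drops to a single bond and C3-C1 drops to a single bond.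

The forecaster pictured silicon with five neighbours at the transition state. The forecaster mistakenly assumed that both oxygens would stand in the apical positions of a trigonal bipyramid, though the chain that joins them is too short to let them lie directly opposite each other across silicon. It reasoned that silicon would accept this expanded coordination readily. It reasoned that the hydrogens on silicon would offer small resistance. The forecaster concluded that the barrier would be moderate. The forecaster argued that the methyl group on C1 and the isopropyl group on C5 would be alkyl donors of similar strength. It judged that the isopropyl group would lie too remote from silicon to shift the balance. The two silicon-oxygen bonds should then be stretched beyond a normal single bond and close to equal in length. The forecaster concluded that the transition state would be central.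

Let us turn to the calculation and begin with silicon on O2. The optimised reactant has an O2-Si4 distance of 1.73 Å at the reactant end of the path. Now the transition state, where we find an O2-Si4 distance of 1.90 Å at the transition state. The forecast of 1.95 Å for O2-Si4 was 0.05 Å too long, which counts as a hit.

Now silicon on O9. The optimised product has an O9-Si4 distance of 1.72 Å at the product end of the path, and the transition state has an O9-Si4 distance of 1.90 Å at the transition state. The forecast of 1.95 Å for O9-Si4 was 0.05 Å too long, which counts as a hit. Placed side by side, O9-Si4 at the transition state, 1.90 Å, and O2-Si4, 1.90 Å, are about the same.

Next we add two more measures to the distances. By bond order is meant the Wiberg bond order in the IAO basis, by charge the IAO charge, at B3LYP-D3(BJ)/def2-SVP. Each atom gets its reactant value beside its transition-state value. At the oxygen that gives up silicon we find O2 with a charge of -0.53 e at the reactant end of the path and O2 with a charge of -0.47 e at the transition state. At the oxygen that receives silicon we find O9 with a charge of -0.44 e at the reactant end of the path and O9 with a charge of -0.48 e at the transition state. The third atom to watch is silicon itself, and there we find Si4 with a charge of 0.87 e at the reactant end of the path and Si4 with a charge of 0.84 e at the transition state.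

Now the bonds. The two contacts of silicon with oxygen show an O9-Si4 bond order of 0.47 and an O2-Si4 bond order of 0.47. We then walk along the chain. The carbon-oxygen links have a C1-O2 bond order of 1.39 and an O9-C5 bond order of 1.38. The carbon-carbon links have a C5-C3 bond order of 1.36 and a C3-C1 bond order of 1.36. O9-Si4 stands at 59% of its change in bond order, and O2-Si4 stands at 41% of its change in bond order. The two forming and breaking bonds have made 50% of their change in bond order on average, with a synchronicity of 0.82 at the transition state. On the look of the transition state, the blind forecast that the transition state would be central holds: this is a central transition state.

One question remains on the board: how high is the climb? Unless something else is named, an energy here is an electronic energy at PBE0-D3(BJ)/def2-SVP on geometries from B3LYP-D3(BJ)/def2-SVP in the gas phase, and a barrier is counted from the minimum at the reactant end of the path. We take the two ends of the path first, and the calculation gives a reaction energy in electronic energy between the minima at the two ends of the path at PBE0-D3(BJ)/def2-SVP//B3LYP-D3(BJ)/def2-SVP in the gas phase that comes to -0.1 kcal/mol. The climb itself comes out as a barrier in electronic energy above the minimum at the reactant end of the path at PBE0-D3(BJ)/def2-SVP//B3LYP-D3(BJ)/def2-SVP in the gas phase that comes to 2.7 kcal/mol. The blind forecast of 18.0 kcal/mol for the barrier in electronic energy above the minimum at the reactant end of the path at PBE0-D3(BJ)/def2-SVP//B3LYP-D3(BJ)/def2-SVP in the gas phase was 15.3 kcal/mol too high.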